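`O=[C:9]1[O:10][C@@H:1]2[CH:2]=[CH:8][C@@:3]1(F)[C:11](CO)=[CH:5]2>>O=[C:9]=[O:10].OC[c:11]1[c:3](F)[cH:8][cH:2][cH:1][cH:5]1`

`O=[C:9]1[O:10][C@@H:1]2[CH:2]=[CH:8][C@@:3]1(C(F)(F)F)[C:11](CO)=[CH:5]2>>O=[C:9]=[O:10].OC[c:11]1[c:3](C(F)(F)F)[cH:8][cH:2][cH:1][cH:5]1`

The two reactions drawn here belong to one class: read from left to right, each is a retro-Diels-Alder loss of carbon dioxide from the bicyclic adduct of a 2-pyrone and an alkyne.

The frame is the same in both the fluoro member and the trifluoromethyl member. C1 and C3 are bridgeheads, joined by three bridges of two atoms each: O10 and C9, the lactone bridge with its carbonyl; C2 and C8, a carbon-carbon double bond; and C5 and C11, a second carbon-carbon double bond. C1 carries a hydrogen, and C11 carries a hydroxymethyl group.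

Two bonds break, C3-C9 and C1-O10, and no new bond joins atoms that were apart. The lactone bridge leaves as carbon dioxide: C9 keeps its carbonyl oxygen, and O10-C9 rises to a double bond. The remaining six carbons, C1, C2, C8, C3, C11 and C5, make up a benzene ring.

The one thing that differs is the group on C3. The fluoro member has a fluorine atom there; the trifluoromethyl member has a trifluoromethyl group, bonded through its carbon. C3 loses its bond to C9, so the changed group sits directly on a reacting atom, and the hydroxymethyl group stands on its neighbour, C11. The fluoro member gives carbon dioxide and a benzyl alcohol with fluorine on the ring carbon beside the hydroxymethyl group. The trifluoromethyl member gives carbon dioxide and a benzyl alcohol with a trifluoromethyl group on that ring carbon.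

The geometries come from B3LYP-D3(BJ)/def2-SVP for both kinds of energy, the harmonic frequencies from the same level; the level and the medium stay the same throughout: B3LYP-D3(BJ)/def2-SVP, in the gas phase; no lower barrier is named where the two lie within 1.0 kcal/mol; either member's barrier starts from the reactant at its lowest located minimum; 298.15 K and 1 atm, ideal gas, are the conditions of the free energies.

For the fluoro member the barrier in electronic energy is 12.5 kcal/mol, for the trifluoromethyl member it is 14.1 kcal/mol; the fluoro member's is the lower by 1.6 kcal/mol.

The barriers in free energy are 10.7 kcal/mol for the fluoro member and 12.2 kcal/mol for the trifluoromethyl member: the fluoro member has the lower barrier, by 1.5 kcal/mol.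

From electronic energy to free energy the fluoro member's barrier moves by -1.8 kcal/mol and the trifluoromethyl member's by -1.9 kcal/mol; the trifluoromethyl member's barrier less the fluoro member's makes a gap of +1.6 kcal/mol before the change and of +1.5 kcal/mol after, a move of 0.1 kcal/mol.

Across 329 counted pairs of 247 reactions in this class, by size, the median move is 1.9 kcal/mol for a barrier and 0.2 kcal/mol for a gap, and eight gaps of ten move by 0.4 kcal/mol or less; of the 129 pairs with a called gap in electronic energy the order is the same in free energy for 103, the other way round for none and too close to call for 26; this pair is one of those counted.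

For a further pair of this class, the gap in electronic energy stands for the gap in free energy, give or take 0.4 kcal/mol in eight cases of ten; a single barrier is another matter: its median move, 1.9 kcal/mol, is at least twice the gap's, 0.2 kcal/mol; how true the harmonic treatment is lies outside these numbers.

Here the gap moves by 0.1 kcal/mol, which is within the allowance of 0.4 kcal/mol; the fluoro member has the lower barrier in electronic energy and in free energy alike: the order holds.

How often such an estimate holds was counted on some computed cases of the class; for further cases it may hold less often.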